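This case concerns two molecules that can join in two ways. One partner is `[CH:9]#[N+:4][CH2-:8]`, a chain of three heavy atoms, C9, N4 and C8, with a formal positive charge on N4 and a formal negative charge on C8. The other is `C=CC(=O)[CH:1]=[CH2:3]`, a carbonyl group that carries two vinyl groups. One of these vinyl groups takes part: C1 is the carbon joined to the carbonyl group, and C3 is its terminal methylene carbon. The second vinyl group stays as drawn on both paths.

The fork lies in the pairing of the ends. On path 1, C9-C3 forms and C8-C1 forms. On path 2 the pairing is crossed: C9-C1 forms and C8-C3 forms. In both, the double bond between C1 and C3 drops to a single bond. Both products, `C=CC(=O)[C@H:1]1[CH2:3][CH:9]=[N:4][CH2:8]1` and `C=CC(=O)[C@H:1]1[CH:9]=[N:4][CH2:8][CH2:3]1`, are drawn as a five-membered ring with one nitrogen and a carbon-nitrogen double bond, and the carbonyl group stands on that ring. The two products differ in what stands next to C1: the methylene carbon C8 on path 1, the doubly bonded carbon C9 on path 2. In the transition state of each path, the carbonyl group is s-cis to the reacting double bond beside it.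

Three questions are open. How far has each new bond come at the transition state? How high is each barrier? And in what do the two transition states differ?

The new bonds come first, and the quantities need defining: the charges are IAO charges and the bond orders are of Wiberg's kind, in the IAO basis, at B3LYP-D3(BJ)/def2-SVP. Each new bond can now be followed from the separate partners toward the ring. C9-C3 has covered 22% of the way to its product bond order at the transition state of path 1, and C8-C1 has covered 10% of the way to its product bond order. For the crossed pairing, C8-C3 has covered 27% of the way to its product bond order at the transition state of path 2, and C9-C1 has covered 16% of the way to its product bond order. Where do these saddle points stand along their paths? The transition state is early in both paths.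

The height of the barriers is the next question, and it needs a convention: the level is ωB97M-V/def2-TZVP//B3LYP-D3(BJ)/def2-SVP in the gas phase and the energies are given in electronic energy, unless something else is named; a barrier is counted from the separated molecules. Setting the two saddle points side by side, going from path 1 to path 2 raises the barrier in electronic energy above the separated molecules at ωB97M-V/def2-TZVP//B3LYP-D3(BJ)/def2-SVP in the gas phase by 1.4 kcal/mol, from -1.6 kcal/mol to -0.2 kcal/mol. The computed verdict on the fork is plain: path 1 is favoured over path 2, of the paths computed.

In what do the two transition states differ? The charges are one place to look. At the ends of the chain, the two paths are about the same in the charge on C9 and the charge on C8, all at the transition state. Turning to the two vinyl carbons, the calculation finds a charge of -0.22 e on C3 at the transition state of path 1 beside a charge of -0.24 e on C1. The crossed pairing has a charge of -0.20 e on C1 at the transition state of path 2 beside a charge of -0.27 e on C3.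

The two ends of the fork, the ring products, can be set side by side as well: the reaction energy in electronic energy between the separate, relaxed molecules of the two sides at ωB97M-V/def2-TZVP//B3LYP-D3(BJ)/def2-SVP in the gas phase on path 1, -76.7 kcal/mol, is lower than that on path 2, -75.6 kcal/mol. The geometries themselves come with barriers of their own: the barrier in electronic energy above the separated molecules at B3LYP-D3(BJ)/def2-SVP in the gas phase on path 1, -4.4 kcal/mol, is lower than that on path 2, -2.8 kcal/mol.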